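I start with what is drawn. The diene is `C1CC1/[CH:2]=[CH:9]/[CH:6]=[CH2:1]`. C2 carries a cyclopropyl ring, a ring of three carbons. C1 is a plain methylene end. C9 and C6 are the inner carbons of the chain.

The partner is `O=C/[CH:7]=[CH:5]/Cl`. C7 carries the aldehyde group. C5 carries the chlorine.

Now the product, `O=C[C@H:7]1[C@@H:2](C2CC2)[CH:9]=[CH:6][CH2:1][C@@H:5]1Cl`. C1 is joined to C5, and C2 is joined to C7. So two bonds form: C1-C5 forms and C2-C7 forms. C6-C9 rises to a double bond. C1-C6 drops to a single bond. C9-C2 drops to a single bond. C5-C7 drops to a single bond. The cyclopropyl ring, the aldehyde group and the chlorine are carried along as they are.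

At the saddle point the reacting atoms form a ring of six atoms. The diene is s-cis there, and the approach is endo. I take that as given and go on.

Now I need an energy, and an energy needs a convention. Here, barriers are counted from the separated molecules; unless something else is named they are given in electronic energy, in the gas phase, at B3LYP-D3(BJ)/def2-SVP. That level is also where the saddle point and the minima on both sides were optimised. Every other level is a single point on those structures.

What is open? How high is the barrier at the geometry's own level? What does each of the other levels make of it? How far does each stand from the geometry's own level, and in which direction?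

The barriers come before anything else. In the calculation, keeping the structures of the saddle point and of the minima on both sides as B3LYP-D3(BJ)/def2-SVP gave them, the barrier in electronic energy above the separated molecules in the gas phase is 8.7 kcal/mol at B3LYP-D3(BJ)/def2-SVP, 20.2 kcal/mol at B3LYP/def2-SVP, 8.2 kcal/mol at B3LYP-D3(BJ)/6-31G(d), 12.5 kcal/mol at M06-2X/6-311+G(d,p) and 7.0 kcal/mol at PBE0-D3(BJ)/def2-SVP.

Next, the reaction energies, in the same order of levels. The geometry's own level has a reaction energy of -42.2 kcal/mol in electronic energy between the separate, relaxed molecules of the two sides at B3LYP-D3(BJ)/def2-SVP in the gas phase. Then I note a reaction energy of -30.7 kcal/mol in electronic energy between the separate, relaxed molecules of the two sides at B3LYP/def2-SVP//B3LYP-D3(BJ)/def2-SVP in the gas phase. Next comes a reaction energy of -41.7 kcal/mol in electronic energy between the separate, relaxed molecules of the two sides at B3LYP-D3(BJ)/6-31G(d)//B3LYP-D3(BJ)/def2-SVP in the gas phase. After that stands a reaction energy of -45.5 kcal/mol in electronic energy between the separate, relaxed molecules of the two sides at M06-2X/6-311+G(d,p)//B3LYP-D3(BJ)/def2-SVP in the gas phase. The last level has a reaction energy of -52.1 kcal/mol in electronic energy between the separate, relaxed molecules of the two sides at PBE0-D3(BJ)/def2-SVP//B3LYP-D3(BJ)/def2-SVP in the gas phase.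

Now the shifts of the barrier, one level at a time. In electronic energy in the gas phase, the change from B3LYP-D3(BJ)/def2-SVP to B3LYP/def2-SVP//B3LYP-D3(BJ)/def2-SVP raises the barrier, counted from the separated molecules, by 11.5 kcal/mol. In electronic energy in the gas phase, the change from B3LYP-D3(BJ)/def2-SVP to B3LYP-D3(BJ)/6-31G(d)//B3LYP-D3(BJ)/def2-SVP moves the barrier, counted from the separated molecules, by 0.5 kcal/mol, which counts as about the same. In electronic energy in the gas phase, the change from B3LYP-D3(BJ)/def2-SVP to M06-2X/6-311+G(d,p)//B3LYP-D3(BJ)/def2-SVP raises the barrier, counted from the separated molecules, by 3.8 kcal/mol. In electronic energy in the gas phase, the change from B3LYP-D3(BJ)/def2-SVP to PBE0-D3(BJ)/def2-SVP//B3LYP-D3(BJ)/def2-SVP lowers the barrier, counted from the separated molecules, by 1.7 kcal/mol.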